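`C=[C:8]([CH:6]=O)[C:9](=O)[NH:2]O`

Look at the ring of four reacting atoms that the saddle point shows: N2, C6, C8 and C9. You can find each of them in the reactant `C=[C:8]([CH:6]=O)[C:9](=O)[NH:2]O`. C8 carries the formyl carbon C6 and the amide carbon C9, and C9 in turn holds N2, the nitrogen that bears the hydroxyl group. What has to happen for the products `C=[C:8]=[C:9]=O` and `O=[CH:6][NH:2]O` to appear? N2-C6 forms. C8-C6 breaks, and N2-C9 breaks. C9-C8 rises to a double bond. The formyl group thus passes from carbon to nitrogen, and the remaining chain leaves as a cumulated system of double bonds that ends in oxygen.

Now you need an energy, and with it a convention. Here energies are given in electronic energy at B3LYP-D3(BJ)/def2-SVP in the gas phase, unless something else is named, and a barrier is counted from the minimum at the reactant end of the path. The saddle point and the minima on both sides of it were optimised at that level, and every other level is a single point on those structures.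

Two questions are open. How much does the barrier move when you change the level? And what does the dispersion term do to it?

Take the dispersion term to begin with: at B3LYP-D3(BJ)/def2-SVP, in electronic energy, the D3(BJ) dispersion term moves the barrier, counted from the minimum at the reactant end of the path, by 0.3 kcal/mol, which counts as about the same. Next, change to another level with another basis set: in electronic energy in the gas phase, the change from B3LYP-D3(BJ)/def2-SVP to M06-2X/def2-TZVP//B3LYP-D3(BJ)/def2-SVP moves the barrier, counted from the minimum at the reactant end of the path, by 0.2 kcal/mol, which counts as about the same. And the remaining level? There, in electronic energy in the gas phase, the change from B3LYP-D3(BJ)/def2-SVP to ωB97M-V/def2-TZVP//B3LYP-D3(BJ)/def2-SVP moves the barrier, counted from the minimum at the reactant end of the path, by 0.5 kcal/mol, which counts as about the same.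

How high is the barrier itself at each of these levels? In the same order, the barrier in electronic energy above the minimum at the reactant end of the path in the gas phase, always with the saddle point and the minima on both sides as optimised at B3LYP-D3(BJ)/def2-SVP, comes to 66.0 kcal/mol at B3LYP-D3(BJ)/def2-SVP, 66.3 kcal/mol at B3LYP/def2-SVP, 66.2 kcal/mol at M06-2X/def2-TZVP and 66.5 kcal/mol at ωB97M-V/def2-TZVP.

What about the energy of the step as a whole? At the geometry's own level the calculation finds a reaction energy in electronic energy between the minima at the two ends of the path at B3LYP-D3(BJ)/def2-SVP in the gas phase that comes to 40.2 kcal/mol. With the dispersion term left out you get a reaction energy in electronic energy between the minima at the two ends of the path at B3LYP/def2-SVP//B3LYP-D3(BJ)/def2-SVP in the gas phase that comes to 39.1 kcal/mol. The next single points yield a reaction energy in electronic energy between the minima at the two ends of the path at M06-2X/def2-TZVP//B3LYP-D3(BJ)/def2-SVP in the gas phase that comes to 39.4 kcal/mol. The series closes with a reaction energy in electronic energy between the minima at the two ends of the path at ωB97M-V/def2-TZVP//B3LYP-D3(BJ)/def2-SVP in the gas phase that comes to 41.0 kcal/mol.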